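I start with what sits on the reacting atoms. The azide is `C=CC[N:6]=[N+:3]=[N-:9]`. N6 carries the allyl group. N3 stands in the middle of the chain of three nitrogens and carries nothing. N9 is the terminal nitrogen and carries nothing either. The alkyne is `Fc1ccccc1[C:2]#[CH:7]`. C2 carries the phenyl ring with its ortho fluorine. C7 carries only a hydrogen. So each partner has one substituted end and one bare end.

Each end of the azide must bond to one end of the alkyne. That leaves two ways to pair them. One pairing is `C=CC[N:6]=[N+:3]=[N-:9].Fc1ccccc1[C:2]#[CH:7]>>C=CC[n:6]1[n:3][n:9][c:2](-c2ccccc2F)[cH:7]1`. Here N6-C7 and N9-C2 form. I call it the substituted carbon at terminal nitrogen path. The other pairing is `C=CC[N:6]=[N+:3]=[N-:9].Fc1ccccc1[C:2]#[CH:7]>>C=CC[n:6]1[n:3][n:9][cH:7][c:2]1-c1ccccc1F`. Here N6-C2 and N9-C7 form. I call that the substituted carbon at substituted nitrogen path.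

Either way a ring of five atoms closes. In `C=CC[n:6]1[cH:7][c:2](-c2ccccc2F)[n:9][n:3]1` the aryl ring on C2 stands next to N9, and the allyl group on N6 stands next to C7 with its hydrogen. In `C=CC[n:6]1[n:3][n:9][cH:7][c:2]1-c1ccccc1F` the aryl ring on C2 stands next to N6. The aryl ring and the allyl group then sit on adjacent ring atoms.

I bring in a forecaster who saw only the structures. The forecaster reasoned that orbital matching alone would favour N9 bonding to C7. It reasoned that the fluorinated ring would leave the larger empty-orbital coefficient on C7. That pairing alone would point to the substituted carbon at substituted nitrogen path. The forecaster expected repulsion between the aryl ring and the allyl group on that same path. The ortho fluorine should add to that repulsion. The forecaster judged that the electronic preference would be weak. It reasoned that the repulsion would tip the balance. The forecaster expected that the substituted carbon at terminal nitrogen path would have the lower barrier, and it guessed a size for the gap.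

What follows is electronic energy at ωB97M-V/def2-TZVP on geometries from B3LYP-D3(BJ)/def2-SVP in the gas phase, with each barrier counted from the separated molecules, wherever nothing else is named. On the ordering of the two barriers, the blind forecast that the substituted carbon at terminal nitrogen path would have the lower barrier does not hold: the barrier in electronic energy above the separated molecules at ωB97M-V/def2-TZVP//B3LYP-D3(BJ)/def2-SVP in the gas phase on the substituted carbon at substituted nitrogen path, 18.5 kcal/mol, is lower than that on the substituted carbon at terminal nitrogen path, 19.6 kcal/mol. The blind forecast of 1.5 kcal/mol for the gap by which the substituted carbon at terminal nitrogen path would lie below the other, both barriers taken in electronic energy above the separated molecules at ωB97M-V/def2-TZVP//B3LYP-D3(BJ)/def2-SVP in the gas phase, came out 2.6 kcal/mol too large.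

Now I go through the transition states, path by path. I take the new bonds of the substituted carbon at terminal nitrogen path. N9-C2 at the transition state of the substituted carbon at terminal nitrogen path, 2.31 Å, is longer than N6-C7, 2.08 Å. Next I ask how far these bonds have come. By bond order is meant the Wiberg bond order in the IAO basis, at B3LYP-D3(BJ)/def2-SVP. N6-C7 has made 26% of its change in bond order at the transition state of the substituted carbon at terminal nitrogen path, and N9-C2 has made 19% of its change in bond order.

I ask the two questions again for the substituted carbon at substituted nitrogen path. N6-C2 at the transition state of the substituted carbon at substituted nitrogen path, 2.22 Å, is longer than N9-C7, 2.14 Å. N6-C2 has made 20% of its change in bond order at the transition state of the substituted carbon at substituted nitrogen path, and N9-C7 has made 24% of its change in bond order. N9-C7 and N6-C2 are about equally far along at the transition state of the substituted carbon at substituted nitrogen path.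

Where do the transition states stand on their paths? The transition state is early in both paths.

Now I set the two barriers side by side. The barrier in electronic energy above the separated molecules at ωB97M-V/def2-TZVP//B3LYP-D3(BJ)/def2-SVP in the gas phase of the substituted carbon at substituted nitrogen path lies 1.1 kcal/mol below that of the substituted carbon at terminal nitrogen path. The substituted carbon at substituted nitrogen path is favoured over the substituted carbon at terminal nitrogen path, of the paths computed.

A second pair of barriers stands beside these. The barrier in electronic energy above the separated molecules at B3LYP-D3(BJ)/def2-SVP in the gas phase on the substituted carbon at terminal nitrogen path, 13.3 kcal/mol, and that on the substituted carbon at substituted nitrogen path, 12.6 kcal/mol, are about the same.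

The products remain. The reaction energy in electronic energy between the separate, relaxed molecules of the two sides at ωB97M-V/def2-TZVP//B3LYP-D3(BJ)/def2-SVP in the gas phase on the substituted carbon at terminal nitrogen path, -77.7 kcal/mol, is lower than that on the substituted carbon at substituted nitrogen path, -75.3 kcal/mol.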